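What stands on the atoms that must react? `CC(C)[N:1]=[N+:7]=[N-:5]` carries an isopropyl group on N1, and N7 sits between N1 and the terminal nitrogen N5, which bears no substituent at all. `N#C[C:3](C#N)=[CH2:9]` carries two cyano groups on C3 and no hydrogen there, while its other alkene carbon, C9, is a methylene end with two hydrogens. So each molecule has two different ends, and the ends can meet in two ways.

One way joins N1 to C3 and N5 to C9: `CC(C)[N:1]=[N+:7]=[N-:5].N#C[C:3](C#N)=[CH2:9]>>CC(C)[N:1]1[N:7]=[N:5][CH2:9][C:3]1(C#N)C#N`. Here N1-C3 forms and N5-C9 forms, and the product is `CC(C)N1N=NCC1(C#N)C#N`, with the isopropyl-bearing nitrogen bonded straight to the carbon that holds both cyano groups. This is the substituted carbon at substituted nitrogen path. The other way exchanges the partners: `CC(C)[N:1]=[N+:7]=[N-:5].N#C[C:3](C#N)=[CH2:9]>>CC(C)[N:1]1[N:7]=[N:5][C:3](C#N)(C#N)[CH2:9]1`. Now N1-C9 forms and N5-C3 forms, and the product is `CC(C)[N:1]1[CH2:9][C:3](C#N)(C#N)[N:5]=[N:7]1`, with the isopropyl-bearing nitrogen bonded to the methylene carbon and both cyano groups on the carbon bonded to N5. This is the substituted carbon at terminal nitrogen path. On each path the reacting atoms form a ring of five atoms at the transition state, C3-C9 drops to a single bond and N1-N7 drops to a single bond.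

What could be argued from the structures alone? The forecaster reasoned that electrons would flow from the azide into the strongly electron-poor alkene. It mistook the terminal nitrogen N5 for the nucleophilic end of the azide and N1 for the poorer donor, though in an azide the nucleophilic end is the substituted nitrogen, here N1. The forecaster thought that the two cyano groups would make C9 the site of attack and that C3 would take up the developing negative charge. The forecaster expected that the substituted carbon at substituted nitrogen path would have the lower barrier. From its mistaken premise about the azide, it argued that the other path would force N5 onto C3 and N1 onto C9 in what it took to be an electronically inverted arrangement. The forecaster expected that two cyano groups would polarise the alkene strongly enough to set the two paths clearly apart.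

What follows is electronic energy at ωB97M-V/def2-TZVP on geometries from B3LYP-D3(BJ)/def2-SVP in the gas phase, with each barrier counted from the separated molecules, wherever nothing else is named. On the order of the two barriers, the blind forecast that the substituted carbon at substituted nitrogen path would have the lower barrier does not hold: the barrier in electronic energy above the separated molecules at ωB97M-V/def2-TZVP//B3LYP-D3(BJ)/def2-SVP in the gas phase on the substituted carbon at substituted nitrogen path, 15.8 kcal/mol, is higher than that on the substituted carbon at terminal nitrogen path, 12.0 kcal/mol. The blind forecast of 4.0 kcal/mol for the gap by which the substituted carbon at substituted nitrogen path would lie below the other, both barriers taken in electronic energy above the separated molecules at ωB97M-V/def2-TZVP//B3LYP-D3(BJ)/def2-SVP in the gas phase, came out 7.8 kcal/mol too large.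

How wide is the gap between the two saddle points, read directly? The barrier in electronic energy above the separated molecules at ωB97M-V/def2-TZVP//B3LYP-D3(BJ)/def2-SVP in the gas phase of the substituted carbon at terminal nitrogen path lies 3.8 kcal/mol below that of the substituted carbon at substituted nitrogen path. The substituted carbon at terminal nitrogen path is favoured over the substituted carbon at substituted nitrogen path, of the paths computed.

Could that gap simply be inherited from the products? Two different rings form, so their energies have to be examined before anything else is claimed. The reaction energy in electronic energy between the separate, relaxed molecules of the two sides at ωB97M-V/def2-TZVP//B3LYP-D3(BJ)/def2-SVP in the gas phase on the substituted carbon at substituted nitrogen path, -22.7 kcal/mol, and that on the substituted carbon at terminal nitrogen path, -22.4 kcal/mol, are about the same.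

The next thing to know is what the bonds are doing at each saddle point. By bond order is meant the Wiberg bond order in the IAO basis, at B3LYP-D3(BJ)/def2-SVP. With that measure in hand, what has happened to the forming bonds on each path? N1-C3 has made 27% of its change in bond order at the transition state of the substituted carbon at substituted nitrogen path, while N5-C9 has made 51% of its change in bond order. At the transition state of the substituted carbon at substituted nitrogen path, N5-C9 is further along than N1-C3. The rival path needs the same inspection. N1-C9 has made 49% of its change in bond order at the transition state of the substituted carbon at terminal nitrogen path, while N5-C3 has made 22% of its change in bond order. At the transition state of the substituted carbon at terminal nitrogen path, N1-C9 is further along than N5-C3.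

Two single bonds per path are still only details, so what of the pair as a whole? The mean share of their change in bond order that the two forming bonds have made at the transition state of the substituted carbon at substituted nitrogen path, 39%, and that at the transition state of the substituted carbon at terminal nitrogen path, 36%, are about the same. How evenly do the two forming bonds move on each path? The synchronicity at the transition state of the substituted carbon at substituted nitrogen path, 0.70, is larger than that at the transition state of the substituted carbon at terminal nitrogen path, 0.63. And where along the path does the saddle point stand? The transition state is early in both paths.

One check remains: how do the two barriers compare in the energies of the geometry optimisation itself? The barrier in electronic energy above the separated molecules at B3LYP-D3(BJ)/def2-SVP in the gas phase on the substituted carbon at substituted nitrogen path, 9.6 kcal/mol, is higher than that on the substituted carbon at terminal nitrogen path, 7.3 kcal/mol.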